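`[N-:8]=[N+:9]=[N-:1].N#Cc1ccc([CH2:5][Br:7])cc1`

Two bonds carry this reaction: N8-C5 forms and C5-Br7 breaks. The whole change, with labels on the reacting atoms, is `[N-:8]=[N+:9]=[N-:1].N#Cc1ccc([CH2:5][Br:7])cc1>>N#Cc1ccc([CH2:5][N:8]=[N+:9]=[N-:1])cc1.[Br-:7]`. One reactant is the anion `[N-:8]=[N+:9]=[N-:1]`, a chain of three nitrogen atoms in which the two end atoms, N8 and N1, are each drawn with a negative formal charge and the middle atom N9 with a positive one. The other reactant is `N#Cc1ccc([CH2:5][Br:7])cc1`, a benzene ring that bears a cyano group and, at the opposite ring position, the methylene carbon C5 with its bromine atom Br7. In the products, C5 is bonded to N8 of the nitrogen chain in `N#Cc1ccc([CH2:5][N:8]=[N+:9]=[N-:1])cc1`, and Br7 leaves with the negative charge as `[Br-:7]`. C5 keeps its two hydrogen atoms and its link to the ring throughout, so only one of its four partners is exchanged.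

The drawn structures leave several things open. Where do N8, C5 and Br7 stand at the two ends of the stretch in which the bonds change? Where on that stretch is the transition state? Do the two bonds change together or one after the other? How high is the barrier?

Two conventions are needed to read the path. For the energies, unless something else is named, an energy here is an electronic energy at B3LYP-D3(BJ)/ma-def2-SVP (with p functions on hydrogen) in a conductor-like polarizable continuum model of acetonitrile, and a barrier is counted from the complex of the two partners; the geometries were optimised in that medium too. For the bonds, the bond orders are of Wiberg's kind, in the IAO basis.

The path is followed from the reactant end, and the things to look at there are the distance between N8 and C5 and the state of the bond from C5 to Br7. In the calculation, 1% into the stretch of the path in which the bonds change, the electronic energy at B3LYP-D3(BJ)/ma-def2-SVP (with p functions on hydrogen) in a conductor-like polarizable continuum model of acetonitrile stands at 2.4 kcal/mol above the complex of the two partners; N8-C5 is 2.79 Å long (bond order 0.03), C5-Br7 is 2.10 Å long (0.85).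

The next thing to look at is the top of the energy profile. On its place, the transition state comes at 42% of the stretch of the path in which the bonds change. The computed climb to it is a barrier in electronic energy above the complex of the two partners at B3LYP-D3(BJ)/ma-def2-SVP (with p functions on hydrogen) in a conductor-like polarizable continuum model of acetonitrile that comes to 8.0 kcal/mol. A second energy evaluation on the same geometries yields a barrier in electronic energy above the complex of the two partners at ωB97M-V/def2-TZVP//B3LYP-D3(BJ)/ma-def2-SVP (with p functions on hydrogen) in a conductor-like polarizable continuum model of acetonitrile that comes to 14.2 kcal/mol.

Beyond the top, attention goes to the product end, where the same two distances and bond orders are read again, along with the energy relative to the starting complex. There, 98% into the stretch of the path in which the bonds change, the electronic energy at B3LYP-D3(BJ)/ma-def2-SVP (with p functions on hydrogen) in a conductor-like polarizable continuum model of acetonitrile stands at 13.1 kcal/mol below the complex of the two partners; N8-C5 is 1.58 Å long (bond order 0.85), C5-Br7 is 3.05 Å long (0.03).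

One question remains, that of the sequence of the two bond changes. As for the sequence, along the path N8-C5 lags behind C5-Br7.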